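I start with the drawing. `C/[N:7]=[N+:8](\C)[N-:1]C(=O)C(F)(F)F.COC(=O)C[C:5]#[CH:9]>>COC(=O)C[C:5]1=[CH:9][N:1](C(=O)C(F)(F)F)[N:8](C)[N:7]1C`

On the left I have a chain of three nitrogens. N7 carries a methyl group and is double-bonded to N8. N8 sits in the middle of the chain, carries a second methyl group and bears the formal positive charge. N1 stands on the other side of N8, bears the formal negative charge and carries a trifluoroacetyl group. That settles one partner. The other partner is a terminal alkyne. C9 is the end carbon and carries one hydrogen. C5 is the inner carbon and carries a methylene group, and the methyl ester hangs on that methylene group.

Now the right side. Two bonds form: N7-C5 and N1-C9. The product as drawn holds a five-membered ring. I walk round it atom by atom: C5, C9, N1, N8, N7, and back to C5. The nitrogen with the methyl group is bonded to the carbon with the side chain, and the nitrogen with the trifluoroacetyl group is bonded to the carbon with the hydrogen. C5-C9 is drawn triple on the left and double on the right. N7-N8 is drawn double on the left and single on the right. The formal charges on N1 and N8 are gone on the right. The trifluoroacetyl group stays on N1, the side chain stays on C5, and each methyl group stays on its nitrogen.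

The step drawn here, read from left to right, is a 1,3-dipolar cycloaddition of an azimine to an alkyne.

Along the path the bonds change in one stage.

Now I want numbers, and I fix their terms. Unless something else is named, an energy here is an electronic energy at B3LYP-D3(BJ)/def2-SVP in the gas phase, and a barrier is counted from the complex of the two partners. The bond orders are of Wiberg's kind, in the IAO basis.

Where does the transition state lie? The transition state lies at 42% of the stretch of the path in which the bonds change. I go there and look at the two pairs, N7 with C5 and N1 with C9. 42% into the stretch of the path in which the bonds change, the electronic energy at B3LYP-D3(BJ)/def2-SVP in the gas phase stands at 17.8 kcal/mol above the complex of the two partners; N7-C5 is 2.07 Å long (bond order 0.40), N1-C9 is 2.13 Å long (0.34).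

How high is the barrier? The calculation gives a barrier in electronic energy above the complex of the two partners at B3LYP-D3(BJ)/def2-SVP in the gas phase that comes to 17.8 kcal/mol. Next to it stands a barrier in electronic energy above the complex of the two partners at ωB97M-V/def2-TZVP//B3LYP-D3(BJ)/def2-SVP in the gas phase that comes to 21.8 kcal/mol.

How far have the bond changes come at the transition state? Judged by how far the bond changes have come, the transition state is early.

I move on along the path and keep my eye on N7-C5 and N1-C9. 96% into the stretch of the path in which the bonds change, the electronic energy at B3LYP-D3(BJ)/def2-SVP in the gas phase stands at 29.0 kcal/mol below the complex of the two partners; N7-C5 is 1.43 Å long (bond order 1.09), N1-C9 is 1.55 Å long (0.92).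

At 96% of that stretch the path is not yet at its end: the energy there lies 16.2 kcal/mol above the minimum at the product end of the path. The calculation finds a reaction energy of -45.2 kcal/mol in electronic energy between the minima at the two ends of the path at B3LYP-D3(BJ)/def2-SVP in the gas phase.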